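`C[N:4]=[N+:1]=[N-:9].C[C:8](C)=[CH2:6]>>C[N:4]1[N:1]=[N:9][CH2:6][C:8]1(C)C`

`Clc1ccc([N:4]=[N+:1]=[N-:9])cc1.C[C:8](C)=[CH2:6]>>C[C:8]1(C)[N:4](c2ccc(Cl)cc2)[N:1]=[N:9][CH2:6]1`

Each of the two reactions drawn here, read from left to right, is a 1,3-dipolar cycloaddition of an azide to an alkene.

The single change between the two structures is the group on N4, an atom that gains a bond: a methyl group in the methyl member, and in the 4-chlorophenyl member a 4-chlorophenyl group, attached through a ring carbon, with the chlorine on the ring carbon opposite. In both members the azide is a chain of three nitrogens, N4, N1 and N9, drawn with a positive formal charge on the middle atom N1 and a negative formal charge on the terminal atom N9. The partner in both members is isobutene, whose double bond joins C8, the carbon that bears two methyl groups, to C6, a methylene end. Two bonds form, the same two in both members: N4-C8 and N9-C6. No bond breaks outright. N4-N1 drops to a single bond, and C8-C6 drops to a single bond. Each product is an uncharged five-membered ring of N4, N1, N9, C6 and C8, with a double bond between N1 and N9 and with the two methyl groups on C8.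

The numbers compared are electronic energies at B3LYP-D3(BJ)/def2-SVP; the geometries come from the gas phase for both media; no lower barrier is named where the two lie within 1.0 kcal/mol; both members' barriers are counted from the separated molecules.

In the gas phase the barrier is 14.8 kcal/mol for the methyl member and 13.2 kcal/mol for the 4-chlorophenyl member, a gap of 1.6 kcal/mol with the 4-chlorophenyl member as the lower.

The methyl member's barrier stands at 16.0 kcal/mol and the 4-chlorophenyl member's at 13.9 kcal/mol in a conductor-like polarizable continuum model of acetonitrile; the gap is 2.1 kcal/mol, and the lower barrier is the 4-chlorophenyl member's.

The barriers move by +1.2 kcal/mol for the methyl member and by +0.7 kcal/mol for the 4-chlorophenyl member between the gas phase and the conductor-like model of acetonitrile; the gap between the two, counted as the 4-chlorophenyl member's barrier less the methyl member's, changes from -1.6 kcal/mol to -2.1 kcal/mol, by 0.5 kcal/mol.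

Among 490 counted pairs that 505 reactions of the class form, the median size of a barrier's move is 1.4 kcal/mol, that of a gap's move 0.5 kcal/mol; 1.1 kcal/mol or less is the move of eight gaps in ten; counted over the 278 pairs whose gap is called in the gas phase: the same order in the conductor-like model of acetonitrile in 228, the other order in none, too close to call in 50; this pair is one of those counted.

Where a further pair of the class comes in, the estimate of the gap in the conductor-like model of acetonitrile is the gap in the gas phase, to within 1.1 kcal/mol in eight cases of ten; against a gap's 0.5 kcal/mol, a barrier's own median move is 1.4 kcal/mol: twice as much or more; the 1.1 kcal/mol comes from the spread of the gaps' moves and says nothing of the error of the continuum model.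

This pair's gap moves by 0.5 kcal/mol, within the allowance of 1.1 kcal/mol; and the order stands: the lower barrier is the 4-chlorophenyl member's in the gas phase and in the conductor-like model of acetonitrile.

How often such an estimate holds was counted on some computed cases of the class; for further cases it may hold less often.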